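`C/[N:6]=[N+:3](\C)[N-:8]C.FC(F)(F)[C:7]#[CH:4]`

Which bonds between the labelled atoms N6, N3, N8, C4 and C7 have to be made and broken in `C/[N:6]=[N+:3](\C)[N-:8]C.FC(F)(F)[C:7]#[CH:4]>>C[N:6]1[N:3](C)[N:8](C)[C:7](C(F)(F)F)=[CH:4]1`?

The step drawn here, read from left to right, is a 1,3-dipolar cycloaddition of an azimine to an alkyne.

N6-C4 and N8-C7 are the two bonds that have to be made, and the drawing breaks none. On the left stand two molecules. `C/[N:6]=[N+:3](\C)[N-:8]C` is an open chain of three nitrogens, N6, N3 and N8, each bearing a methyl group; N6 is doubly bonded to N3, which carries a formal positive charge, and N8, singly bonded to N3, carries a formal negative charge. `[CH:4]#[C:7]C(F)(F)F` is the alkyne, with a triple bond between C4 and C7, a hydrogen on C4 and the trifluoromethyl group on C7. On the right stands one neutral molecule, `C[N:6]1[CH:4]=[C:7](C(F)(F)F)[N:8](C)[N:3]1C`, with no formal charge on any atom and a ring of five atoms, three nitrogens and two carbons, in the sequence N6, N3, N8, C7, C4. N6-N3 drops to a single bond. C4-C7 is a double bond in the ring. N8, the negatively charged end of the chain, is bonded to C7, the carbon with the trifluoromethyl group, and N6 to C4, the carbon with the hydrogen.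

Electronic energies in the gas phase are used throughout; both levels are run on one set of geometries, from B3LYP-D3(BJ)/def2-SVP; a reaction energy is the difference between the separate, relaxed molecules of the two sides. This step's reaction energy is -61.2 kcal/mol at B3LYP-D3(BJ)/def2-SVP and -52.2 kcal/mol at B3LYP-D3(BJ)/def2-TZVP, a shift of +9.0 kcal/mol. Over 413 counted steps of this class, the same change of level shifts the reaction energy by +9.5 kcal/mol in the median, by +7.8 kcal/mol to +11.4 kcal/mol in eight of ten; this step is among those counted and lies inside that span. On a further step of the class, add 9.5 kcal/mol to its reaction energy at B3LYP-D3(BJ)/def2-SVP to estimate the one at B3LYP-D3(BJ)/def2-TZVP, with a margin of 1.9 kcal/mol, that span's farthest reach from its median; what the margin covers is the shift's spread among the counted steps, not the error of either level. Worked on this step, -61.2 kcal/mol plus 9.5 kcal/mol makes -51.7 kcal/mol, against -52.2 kcal/mol at B3LYP-D3(BJ)/def2-TZVP, 0.5 kcal/mol away, inside the margin.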